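`COC(OC)/[C:8]([CH:3](OC)OC)=[O+:6]/[O-:7]`

Start with the drawing. C8 carries three things: the oxygens O6 and O7, a plain dimethoxymethyl group, and a second such group whose central carbon is C3, which holds two methoxy groups and the hydrogen H3. O6 bears the formal plus charge and O7 the formal minus charge. The reaction as drawn is `COC(OC)/[C:8]([CH:3](OC)OC)=[O+:6]/[O-:7]>>COC(OC)[C:8](=[C:3](OC)OC)[O:6][OH:7]`.

The step drawn here, read from left to right, is a 1,4-shift of a hydrogen from the syn alkyl group of a carbonyl oxide to its end oxygen.

Reading the two sides against each other, the H3-O7 bond forms and the H3-C3 bond breaks. C3-C8 rises to a double bond, and C8-O6 drops to a single bond. The product keeps both methoxy groups on C3 and has a hydroperoxide on C8, and the other dimethoxymethyl group stays as it was.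

What should such a molecule do? The forecaster reasoned that the two methoxy groups on C3 should weaken the bond to H3 and ease the transition state. The forecaster thought that the spectator group on C8 would tame the charge separation and push the barrier up. The forecaster concluded that the barrier should still come out below that of a bare carbonyl oxide. The forecaster reasoned that the conjugated closed-shell product with two oxygen donors on the alkene should lie clearly below the reactant.

Now for the calculation, and for the conventions behind its numbers: energies are given in electronic energy at ωB97M-V/def2-TZVP//B3LYP-D3(BJ)/def2-SVP in the gas phase, unless something else is named, and a barrier is counted from the reactant at its lowest located minimum.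

How high is the climb? The saddle point sits at a barrier of 20.0 kcal/mol in electronic energy above the reactant at its lowest located minimum at ωB97M-V/def2-TZVP//B3LYP-D3(BJ)/def2-SVP in the gas phase.

The blind forecast of 17.0 kcal/mol for the barrier in electronic energy above the reactant at its lowest located minimum at ωB97M-V/def2-TZVP//B3LYP-D3(BJ)/def2-SVP in the gas phase was 3.0 kcal/mol too low.

Where the count starts is the next thing to settle for a single molecule like this one. Taken from the end of the path itself, the calculation has a barrier of 20.0 kcal/mol in electronic energy above the minimum at the reactant end of the path at ωB97M-V/def2-TZVP//B3LYP-D3(BJ)/def2-SVP in the gas phase.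

What about the method? The geometries stay as they are, and only the energy recipe is swapped. Side by side, the barrier in electronic energy above the reactant at its lowest located minimum in the gas phase, always with the saddle point and the minima on both sides as optimised at B3LYP-D3(BJ)/def2-SVP, comes to 19.6 kcal/mol at B3LYP-D3(BJ)/def2-SVP, 21.9 kcal/mol at M06-2X/6-31G(d), 18.4 kcal/mol at PBE0-D3(BJ)/def2-TZVP, 21.3 kcal/mol at ωB97X-D/def2-TZVP and 20.0 kcal/mol at ωB97M-V/def2-TZVP.

Each method can also be set against the one that made the geometries. In electronic energy in the gas phase, the change from B3LYP-D3(BJ)/def2-SVP to M06-2X/6-31G(d)//B3LYP-D3(BJ)/def2-SVP raises the barrier, counted from the reactant at its lowest located minimum, by 2.3 kcal/mol. Next, in electronic energy in the gas phase, the change from B3LYP-D3(BJ)/def2-SVP to PBE0-D3(BJ)/def2-TZVP//B3LYP-D3(BJ)/def2-SVP lowers the barrier, counted from the reactant at its lowest located minimum, by 1.2 kcal/mol. The remaining comparison is this one: in electronic energy in the gas phase, the change from B3LYP-D3(BJ)/def2-SVP to ωB97X-D/def2-TZVP//B3LYP-D3(BJ)/def2-SVP raises the barrier, counted from the reactant at its lowest located minimum, by 1.7 kcal/mol.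

Solvent comes last, with two continuum treatments for each of two solvents. Going from the gas phase to a conductor-like polarizable continuum model of acetonitrile at B3LYP-D3(BJ)/def2-SVP, in electronic energy, raises the barrier, counted from the reactant at its lowest located minimum, by 1.1 kcal/mol. With the second treatment, going from the gas phase to the SMD (solvation model based on density) continuum model of acetonitrile at B3LYP-D3(BJ)/def2-SVP, in electronic energy, moves the barrier, counted from the reactant at its lowest located minimum, by 0.9 kcal/mol, which counts as about the same. For the other solvent, going from the gas phase to a conductor-like polarizable continuum model of toluene at B3LYP-D3(BJ)/def2-SVP, in electronic energy, moves the barrier, counted from the reactant at its lowest located minimum, by 0.5 kcal/mol, which counts as about the same. Its second treatment completes the set: going from the gas phase to the SMD (solvation model based on density) continuum model of toluene at B3LYP-D3(BJ)/def2-SVP, in electronic energy, moves the barrier, counted from the reactant at its lowest located minimum, by 0.4 kcal/mol, which counts as about the same.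

Where does the step lead?

The path ends at a reaction energy of -29.8 kcal/mol in electronic energy between the minima at the two ends of the path at ωB97M-V/def2-TZVP//B3LYP-D3(BJ)/def2-SVP in the gas phase.

The geometry's own method gives a reaction energy of -30.3 kcal/mol in electronic energy between the minima at the two ends of the path at B3LYP-D3(BJ)/def2-SVP in the gas phase.

The separated species show a reaction energy of -29.8 kcal/mol in electronic energy between the separate, relaxed molecules of the two sides at ωB97M-V/def2-TZVP//B3LYP-D3(BJ)/def2-SVP in the gas phase.

The blind forecast of -21.0 kcal/mol for the reaction energy in electronic energy between the separate, relaxed molecules of the two sides at ωB97M-V/def2-TZVP//B3LYP-D3(BJ)/def2-SVP in the gas phase was 8.8 kcal/mol too high.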